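`N#CC[C@H:7]1[CH2:9][O:4][C:2]1=O>>N#CC[CH:7]=[CH2:9].O=[C:2]=[O:4]` and `O=[C:2]1[O:4][CH2:9][C@H:7]1c1ccccn1>>O=[C:2]=[O:4].c1ccc([CH:7]=[CH2:9])nc1`.

One class holds both reactions shown: taken from left to right as drawn, either one is a loss of carbon dioxide from a beta-lactone ([2+2] cycloreversion to an alkene).

The single change between the two structures is the group on C7: a cyanomethyl group in the cyanomethyl member, a 2-pyridyl ring in the 2-pyridyl member. On the left-hand side of each reaction stands one molecule, a four-membered ring of C2, O4, C9 and C7, in which C2 also carries a carbonyl oxygen outside the ring. On the right-hand side of each stand two molecules: carbon dioxide, which holds C2 and O4, and an alkene, which holds C7 and C9. In both reactions C7-C2 is lost and C9-O4 is lost. The two remaining ring bonds change in order: C7-C9 rises to a double bond, and O4-C2 rises to a double bond. The varied group is bonded directly to C7, an atom whose bonds change, on both sides of each reaction: to a ring carbon on the left, to an alkene carbon on the right. In the cyanomethyl member a methylene carbon makes the link to C7 and separates the cyano group from it; in the 2-pyridyl member the link is a ring carbon next to the ring nitrogen.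

The same structures, those optimised in the gas phase, are used in both media; reaction energies are ranked with their signs, the more negative being the lower, and not ranked at 1.0 kcal/mol or less apart; the level B3LYP-D3(BJ)/def2-SVP and electronic energy are common to the four reaction energies; a reaction energy is, for both members, the difference between the separate, relaxed molecules of the two sides, left-hand side subtracted from right-hand side. The cyanomethyl member's reaction energy in the gas phase amounts to -11.9 kcal/mol, the 2-pyridyl member's to -13.0 kcal/mol, so that the 2-pyridyl member lies 1.1 kcal/mol lower. In a conductor-like polarizable continuum model of acetonitrile the reaction energy of the cyanomethyl member is -8.6 kcal/mol and that of the 2-pyridyl member -11.4 kcal/mol: the 2-pyridyl member is lower in reaction energy by 2.8 kcal/mol. The difference, the 2-pyridyl member's reaction energy less the cyanomethyl member's, is what a formal exchange would cost or give: the 2-pyridyl member's reaction forwards together with the cyanomethyl member's backwards. Putting the conductor-like model of acetonitrile in place of the gas phase shifts the cyanomethyl member's reaction energy by +3.3 kcal/mol and the 2-pyridyl member's by +1.6 kcal/mol; the difference between the two changes by 1.7 kcal/mol, from -1.1 kcal/mol to -2.8 kcal/mol. For 196 pairs from 106 reactions of the class, signs aside, the median is 2.7 kcal/mol for a reaction energy's shift and 0.6 kcal/mol for a difference's change, and 1.0 kcal/mol bounds the change in eight pairs out of ten; a lower member is named in the gas phase in 140 pairs; in the conductor-like model of acetonitrile that member stays lower in 120, gives way in none, and the call is too close in 20; that count includes this pair. In the case of one more pair from this class, the difference in the conductor-like model of acetonitrile can be put equal to the one in the gas phase, a rule that is off by 1.0 kcal/mol or less eight times out of ten; of the 140 ranked pairs the ranking survives in 120; the 0.6 kcal/mol of a difference compares with 2.7 kcal/mol for a reaction energy on its own: at least double; what is measured is the change of medium, not the error of the continuum model. This pair's own difference changes by 1.7 kcal/mol between the two settings, outside the rule's 1.0 kcal/mol; the 2-pyridyl member stays the lower member, in the gas phase and in the conductor-like model of acetonitrile.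

How often such an estimate holds was counted on some computed cases of the class; for further cases it may hold less often.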